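`Fc1ccc([C:4]#[N+:2][O-:7])cc1.COC(=O)[C:1]#[C:3]C(F)(F)F`

Let us begin at the board with a ring of five reacting atoms: C4, N2 and O7 from one molecule, C1 and C3 from the other. Here is the whole reaction: `Fc1ccc([C:4]#[N+:2][O-:7])cc1.COC(=O)[C:1]#[C:3]C(F)(F)F>>COC(=O)[c:1]1[o:7][n:2][c:4](-c2ccc(F)cc2)[c:3]1C(F)(F)F`. The step drawn here, read from left to right, is a 1,3-dipolar cycloaddition of a nitrile oxide to an alkyne.

In the nitrile oxide, N2 carries a formal positive charge and O7 a formal negative one, and C4 bears the fluorinated benzene ring. In the alkyne, C1 bears the ester group and C3 the trifluoromethyl group. Two bonds form, C4-C3 and O7-C1, and the ring closes.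

Now we can put our questions on the board. How high is the saddle point between these two ends? From which starting point do we count it? What happens to the number when we change the method, and when we change the medium?

We need a convention before we quote any energy: unless something else is named, an energy here is an electronic energy at ωB97M-V/def2-TZVP on geometries from B3LYP-D3(BJ)/def2-SVP in the gas phase, and a barrier is counted from the separated molecules. For our step, the calculation gives a barrier of 9.0 kcal/mol in electronic energy above the separated molecules at ωB97M-V/def2-TZVP//B3LYP-D3(BJ)/def2-SVP in the gas phase.

Now we look at the starting point. The reactant end of the path is a complex of the two partners, a minimum of its own. Taking that minimum as our zero, the same saddle point carries a barrier of 17.2 kcal/mol in electronic energy above the complex of the two partners at ωB97M-V/def2-TZVP//B3LYP-D3(BJ)/def2-SVP in the gas phase.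

How far apart do the two zeros lie? Counted from the complex of the two partners the barrier in electronic energy at B3LYP-D3(BJ)/def2-SVP in the gas phase is 11.5 kcal/mol higher than counted from the separated molecules. Keep basis-set superposition in mind: with a double-zeta basis, partners that sit close use each other's basis functions, so the complex and the saddle point both come out a few kcal/mol too low relative to the separated molecules.

Next we turn to the method and leave the structures alone. Side by side, the barrier in electronic energy above the separated molecules in the gas phase, always with the saddle point and the minima on both sides as optimised at B3LYP-D3(BJ)/def2-SVP, comes to 4.9 kcal/mol at B3LYP-D3(BJ)/def2-SVP, 10.0 kcal/mol at M06-2X/6-311+G(d,p), 5.3 kcal/mol at PBE0-D3(BJ)/def2-SVP, 8.6 kcal/mol at ωB97X-D/def2-SVP and 9.0 kcal/mol at ωB97M-V/def2-TZVP.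

We take the shifts one at a time, each against the method of the geometries. Set against B3LYP-D3(BJ)/def2-SVP, M06-2X/6-311+G(d,p)//B3LYP-D3(BJ)/def2-SVP raises the barrier, counted from the separated molecules, by 5.1 kcal/mol, both in electronic energy in the gas phase. Likewise, set against B3LYP-D3(BJ)/def2-SVP, ωB97X-D/def2-SVP//B3LYP-D3(BJ)/def2-SVP raises the barrier, counted from the separated molecules, by 3.7 kcal/mol, both in electronic energy in the gas phase. One comparison remains: set against B3LYP-D3(BJ)/def2-SVP, PBE0-D3(BJ)/def2-SVP//B3LYP-D3(BJ)/def2-SVP moves the barrier, counted from the separated molecules, by 0.4 kcal/mol, which counts as about the same, both in electronic energy in the gas phase.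

Last comes the medium, with two continuum models for each of two solvents. Going from the gas phase to a conductor-like polarizable continuum model of acetonitrile at B3LYP-D3(BJ)/def2-SVP, in electronic energy, raises the barrier, counted from the separated molecules, by 1.3 kcal/mol, and going from the gas phase to the SMD (solvation model based on density) continuum model of acetonitrile at B3LYP-D3(BJ)/def2-SVP, in electronic energy, raises the barrier, counted from the separated molecules, by 1.3 kcal/mol. We turn to the second solvent. Going from the gas phase to a conductor-like polarizable continuum model of toluene at B3LYP-D3(BJ)/def2-SVP, in electronic energy, moves the barrier, counted from the separated molecules, by 0.7 kcal/mol, which counts as about the same, and going from the gas phase to the SMD (solvation model based on density) continuum model of toluene at B3LYP-D3(BJ)/def2-SVP, in electronic energy, raises the barrier, counted from the separated molecules, by 1.6 kcal/mol.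

Where does the step lead? The step has a -79.5 kcal/mol reaction energy in electronic energy between the minima at the two ends of the path at ωB97M-V/def2-TZVP//B3LYP-D3(BJ)/def2-SVP in the gas phase. The calculation gives a -72.4 kcal/mol reaction energy in electronic energy between the minima at the two ends of the path at B3LYP-D3(BJ)/def2-SVP in the gas phase.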